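`C[B:8](C)[CH2:7]/[CH:6]=[CH:3]/c1ccc(Br)cc1`

Notes to self, reading the drawing carefully. B8 carries two methyl groups and sits on C7, a methylene carbon. Next to C7 comes C6, a carbon with one hydrogen, double-bonded to C3. C3 carries one hydrogen and a phenyl ring with bromine at the position opposite the chain. The whole step as drawn: `C[B:8](C)[CH2:7]/[CH:6]=[CH:3]/c1ccc(Br)cc1>>C[B:8](C)[C@@H:3](c1ccc(Br)cc1)[CH:6]=[CH2:7]`. The step drawn here, read from left to right, is a 1,3-borotropic shift of an allylboron compound.

Reading the two sides against each other, B8-C3 forms and B8-C7 breaks. In the drawing, C6-C3 drops to a single bond and C7-C6 rises to a double bond. On the right side, C3 holds B8, the ring and its hydrogen, and C7 is the terminal methylene of a vinyl group. The two methyl groups stay on boron.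

From the structures alone, the forecaster reasoned that the empty orbital on boron would take up density from the pi bond as the old bond stretched. It pictured boron bound partly to C3 and C7 in one bridged arrangement. The forecaster concluded that this bridged structure would be the transition state of a single stage, with no intermediate. It expected bond making and bond breaking to run together, with neither clearly ahead. The forecaster reasoned that the conjugation of the double bond with the ring would be lost, and that the step would be somewhat uphill. That bias should pull the transition state toward the product side. The forecaster argued that the symmetric bridged geometry would keep it near the middle, so it should be central. The forecaster also reasoned that the empty orbital would keep the bridged structure cheap, and that the uphill bias would add a little to the barrier.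

Two conventions for the path. Unless something else is named, an energy here is an electronic energy at B3LYP-D3(BJ)/def2-SVP in the gas phase, and a barrier is counted from the minimum at the reactant end of the path. By bond order is meant the Wiberg bond order in the IAO basis, by charge the IAO charge.

The two bonds to watch are B8-C3 and B8-C7: 50% into the stretch of the path in which the bonds change, the electronic energy at B3LYP-D3(BJ)/def2-SVP in the gas phase stands at 12.0 kcal/mol above the minimum at the reactant end of the path; B8-C3 is 2.10 Å long (bond order 0.33), B8-C7 is 1.67 Å long (0.77).

Where does the transition state lie? The transition state lies at 67% of the stretch of the path in which the bonds change. The blind forecast that the transition state would be central does not hold: judged by how far the bond changes have come, the transition state is late.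

How high is that saddle point? The calculation finds a barrier in electronic energy above the minimum at the reactant end of the path at B3LYP-D3(BJ)/def2-SVP in the gas phase that comes to 16.3 kcal/mol. Beside it stands a barrier in electronic energy above the minimum at the reactant end of the path at ωB97M-V/def2-TZVP//B3LYP-D3(BJ)/def2-SVP in the gas phase that comes to 12.9 kcal/mol. On the height of the climb: the blind forecast of 17.0 kcal/mol for the barrier in electronic energy above the minimum at the reactant end of the path at B3LYP-D3(BJ)/def2-SVP in the gas phase was 0.7 kcal/mol too high, which counts as a hit.

Do B8-C3 and B8-C7 change together or one after the other? The blind forecast that the two bonds would change together along the path is one that the numbers lean against: halfway through the stretch they put the making of B8-C3 ahead of the breaking of B8-C7, though not by enough on every measure for a firm call.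

As for the profile, the forecast that the path would run in one stage holds: the path has a single stage.

Now B8-C3 and B8-C7 once more: 98% into the stretch of the path in which the bonds change, the electronic energy at B3LYP-D3(BJ)/def2-SVP in the gas phase stands at 9.3 kcal/mol above the minimum at the reactant end of the path; B8-C3 is 1.61 Å long (bond order 0.88), B8-C7 is 2.65 Å long (0.12).

At 98% of that stretch the path is not yet at its end: the energy there lies 3.4 kcal/mol above the minimum at the product end of the path. The step has a reaction energy in electronic energy between the minima at the two ends of the path at B3LYP-D3(BJ)/def2-SVP in the gas phase that comes to 5.9 kcal/mol.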